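On seeing `C[N:3](O)[C:4](=[O:7])[CH2:8][C:5]#N`, the forecaster thought of a four-centre shift in which the molecule falls into two fragments. The drawn structures set the task. N3 carries a methyl group and a hydroxyl group and is bonded to the carbonyl carbon C4. C4 is bonded to the methylene carbon C8, and C8 carries the cyano carbon C5. In the products `[CH2:8]=[C:4]=[O:7]` and `C[N:3](O)[C:5]#N`, N3 sits on the cyano carbon. So N3-C5 forms, C8-C5 breaks and N3-C4 breaks. The fragment of O7, C4 and C8 leaves on its own, and C8-C4 rises to a double bond.

The forecaster reasoned that a shift around four atoms should be costly. It argued that such a geometry would give poor orbital overlap. It thought that the stabilisation of the amide group would have to be given up on the way. It also reasoned that the cyano group would have to bend and accept the incoming nitrogen at a carbon that should be only weakly electrophilic. From all this the forecaster concluded that the barrier should be high for a gas-phase step.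

On the look of the saddle point, the forecaster judged that the two fragments should lie above the starting amide in energy. It inferred that the transition state would therefore look like the products. The forecaster pictured the bond from nitrogen to the carbonyl carbon as stretched well beyond its amide length. It expected the new bond from nitrogen to the cyano carbon to be fairly well developed, yet it guessed that this bond would still be long next to the same bond in the finished product.

Now to the computed geometry, starting with the ring. At the saddle point N3, C4, C8 and C5 make up a four-membered ring, and O7 stands outside it. The bond that closes this ring is the new one, and the optimised structure has N3-C5 measuring 1.47 Å at the transition state. For reference, the cyanamide fragment ends with N3-C5 measuring 1.34 Å at the product end of the path. On this distance, the blind forecast of 1.85 Å for N3-C5 at the transition state was 0.38 Å too long.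

The next bond to ask about is the old amide bond. The path starts with N3-C4 measuring 1.37 Å at the reactant end of the path, and at the top of the path the calculation finds N3-C4 measuring 1.74 Å at the transition state. The forecast of 2.05 Å for N3-C4 was 0.31 Å too long.

The third bond of the ring is the one between the methylene carbon and the cyano carbon. It begins as C8-C5 measuring 1.46 Å at the reactant end of the path and is found as C8-C5 measuring 1.99 Å at the transition state.

Lengths tell only part of how much bonding is left, and bond orders say the rest. A word on definitions: bond orders are Wiberg bond orders in the IAO basis and charges are IAO charges, at B3LYP-D3(BJ)/def2-SVP. In these terms N3-C5 stands at 74% of its change in bond order at the transition state, and C8-C5 stands at 60% of its change in bond order. For the amide bond, N3-C4 stands at 53% of its change in bond order. Across the set, on average the three forming and breaking bonds stand at 62% of their change in bond order. The fragment that departs as `[CH2:8]=[C:4]=[O:7]` shows C8-C4 with a bond order of 1.28 and C4-O7 with a bond order of 1.91. As to how the changes are spread, along the path the bonds change in one stage, and the analysis gives a synchronicity of 0.91 at the transition state. Concerning the place of the saddle point on the path, the blind forecast that the transition state would be late holds: the saddle point is late.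

What remains is the price of the step. For the energies, the level is ωB97M-V/def2-TZVP//B3LYP-D3(BJ)/def2-SVP in the gas phase and the energies are given in electronic energy, unless something else is named; a barrier is counted from the minimum at the reactant end of the path. The two ends of the path are separated by a reaction energy in electronic energy between the minima at the two ends of the path at ωB97M-V/def2-TZVP//B3LYP-D3(BJ)/def2-SVP in the gas phase that comes to 45.9 kcal/mol. The climb itself comes out as an 85.4 kcal/mol barrier in electronic energy above the minimum at the reactant end of the path at ωB97M-V/def2-TZVP//B3LYP-D3(BJ)/def2-SVP in the gas phase. Set against that number, the blind forecast of 62.0 kcal/mol for the barrier in electronic energy above the minimum at the reactant end of the path at ωB97M-V/def2-TZVP//B3LYP-D3(BJ)/def2-SVP in the gas phase was 23.4 kcal/mol too low.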